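Start at the reactant end of the path, and trust only what is drawn: `COC(OC)/[C:3](=[CH:4]/[CH-:1][N+:9](C)=[CH2:5])[CH3:7]>>COC(OC)[C:3](/[CH:4]=[CH:1]\[N:9](C)[CH3:5])=[CH2:7]`. As drawn, from left to right, this step is a [1,6] shift of hydrogen from a methyl group, cis to the dipole on the far carbon of the vinyl group, to the methylene end of a vinyl azomethine ylide, giving an N-methyl-1-aminodiene.

Read the left side atom by atom. N9 carries the positive charge, bears a methyl group and is double-bonded to C5, the methylene end. C1, joined to N9, carries the negative charge. C1 is also joined to C4, and C4 is double-bonded to C3. C3 bears two substituents: a carbon with two methoxy groups, and the methyl carbon C7. Among the three hydrogens on C7, call the one that moves H7.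

Now the right side. The former H7 sits on C5, which is now a methyl group on N9, so N9 holds two methyl groups and neither N9 nor C1 carries a formal charge. C7 is a methylene carbon double-bonded to C3, and a double bond joins C4 to C1.

As drawn, then, H7-C7 breaks and H7-C5 forms. The rest is rewritten along the chain: C7-C3 rises to a double bond, C3-C4 drops to a single bond, C4-C1 rises to a double bond, and N9-C5 drops to a single bond. Count the chain from C7 through C3, C4, C1 and N9 to C5: six atoms.

Energies and bond orders have to come from the calculation. Unless something else is named, an energy here is an electronic energy at B3LYP-D3(BJ)/def2-SVP in the gas phase and a barrier is counted from the minimum at the reactant end of the path. Bond orders are Wiberg bond orders in the IAO basis.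

Take H7 between C7 and C5. How far does H7 stand from each carbon, and what bond order does it have to each? In the calculation, once 26% of the stretch of the path in which the bonds change lies behind, the electronic energy at B3LYP-D3(BJ)/def2-SVP in the gas phase has come to 2.1 kcal/mol above the minimum at the reactant end of the path; H7-C5 measures 1.73 Å (bond order 0.18), H7-C7 measures 1.17 Å (0.75).

Where does the transition state lie? As computed, the transition state comes at 41% of the stretch of the path in which the bonds change. Judged by the bond orders, where does that place it? Early or late is judged here by the bond orders: on average the two forming and breaking bonds have come 32% of their way at the transition state (early under 40%, late over 60%), which makes it early; the place on the way, in per cent of the stretch, is a second measure. How high is the barrier there? The computed path carries a barrier of 2.9 kcal/mol at B3LYP-D3(BJ)/def2-SVP in the gas phase, in electronic energy, above the minimum at the reactant end of the path. Right beside it stands a barrier of 5.5 kcal/mol at ωB97M-V/def2-TZVP//B3LYP-D3(BJ)/def2-SVP in the gas phase, in electronic energy, above the minimum at the reactant end of the path. The path has a single stage.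

Back to H7, C5 and C7. What do H7-C5 and H7-C7 show beyond the transition state? By the calculation, once 77% of the stretch of the path in which the bonds change lies behind, the electronic energy at B3LYP-D3(BJ)/def2-SVP in the gas phase has come to 12.2 kcal/mol below the minimum at the reactant end of the path; H7-C5 measures 1.12 Å (bond order 0.83), H7-C7 measures 1.75 Å (0.11).

Take care: the point at 77% of that stretch is not the path's end: its energy stands 10.5 kcal/mol above the minimum at the product end of the path. The calculation gives a reaction energy of -22.7 kcal/mol at B3LYP-D3(BJ)/def2-SVP in the gas phase, in electronic energy, between the minima at the two ends of the path.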